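The question is which bonds change in `F/[CH:5]=[CH:4]/[CH:10]=[CH:9]\[CH:1]=[CH:11]/[CH2:3]c1ccccc1>>F[CH2:5]\[CH:4]=[CH:10]/[CH:9]=[CH:1]\[CH:11]=[CH:3]\c1ccccc1`, and what barrier the calculation gives for that step. The step drawn here, read from left to right, is a [1,7]-sigmatropic hydrogen shift. The bond to be made is H3-C5 and the bond to be broken is H3-C3; these two are the only bonds that appear or vanish as drawn. The reactant, `F/[CH:5]=[CH:4]/[CH:10]=[CH:9]\[CH:1]=[CH:11]/[CH2:3]c1ccccc1`, is an open-chain triene with a fluorine at one end and a phenyl ring at the other. Seven carbon atoms run in the order C5, C4, C10, C9, C1, C11, C3. Its three double bonds are C4-C5, C9-C10 and C1-C11; the first of these is drawn trans, the other two cis. C5 carries the fluorine and one hydrogen. C3 is a saturated carbon with two hydrogens, H3 among them, and the phenyl ring. Each carbon between C5 and C3 bears one hydrogen, on both sides of the reaction. Along the chain, C4-C5 drops to a single bond, C9-C10 drops to a single bond and C11-C1 drops to a single bond. In the same step, C10-C4 rises to a double bond, C1-C9 rises to a double bond and C3-C11 rises to a double bond. The carbon-fluorine bond and the phenyl ring stay as they are. In the product, `F[CH2:5]\[CH:4]=[CH:10]/[CH:9]=[CH:1]\[CH:11]=[CH:3]\c1ccccc1`, C5 is a saturated carbon bearing the fluorine and two hydrogens, the former H3 among them. C3 now bears one hydrogen and the phenyl ring, and its new double bond to C11 is drawn trans, while C10-C4 and C1-C9 are drawn cis. The geometries come from B3LYP-D3(BJ)/def2-SVP; the barriers, electronic energies in the gas phase, count from the reactant at its lowest located minimum. From M06-2X/def2-TZVP to ωB97M-V/def2-TZVP this step's barrier goes from 26.6 kcal/mol to 27.8 kcal/mol: by +1.2 kcal/mol. The class's own record, 210 steps computed alike: a median move of +1.3 kcal/mol, eight of ten from +0.7 kcal/mol to +1.8 kcal/mol: this step lies inside that span. In eight of ten or more of these steps the class's median, added to the barrier at M06-2X/def2-TZVP, gave the barrier at ωB97M-V/def2-TZVP to within 0.6 kcal/mol: on a next step of the class computed alike allow for that much. This step's own sum, 27.9 kcal/mol, misses its barrier at ωB97M-V/def2-TZVP by 0.1 kcal/mol: within the allowance; without the median added the miss is 1.2 kcal/mol; this step is one of the 210 steps counted.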